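The groups worth a look sit right on the reacting atoms in `COC(=O)[c:8]1c(=O)o[cH:2][cH:6][cH:7]1.FC(F)(F)[CH:1]=[CH2:9]>>COC(=O)[C@@:8]12C(=O)O[C@@H:2]([CH:6]=[CH:7]1)[CH2:9][C@H:1]2C(F)(F)F`. The step drawn here, read from left to right, is a Diels-Alder reaction of a 2-pyrone with an alkene.

The pyrone is a six-membered ring of five carbons and one oxygen, with a ring carbonyl carbon standing between that oxygen and C8. C8 carries a methyl ester group, which puts two carbonyl carbons on it, one in the ring and one outside. C2, the other reacting atom of the ring, is bonded to the ring oxygen and carries a hydrogen. C7 and C6 lie between C8 and C2, each with one hydrogen. In the alkene, C1 carries a hydrogen and the trifluoromethyl group, and C9 is a methylene end.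

The product is a single bridged molecule. Two bonds form, C8-C1 and C2-C9, and no atom loses a partner outright. What goes is double-bond character. C1-C9 drops to a single bond. With the pyrone drawn in alternating double and single bonds, C8-C7 drops to a single bond, C6-C2 drops to a single bond, and C7-C6 rises to a double bond. C8 is now bonded to four carbons: the ester carbon, the ring carbonyl carbon, C7 and C1. C2 is bonded to the oxygen, C6, C9 and a hydrogen. Three bridges of two atoms each link C8 and C2: C7 and C6, the carbonyl carbon and the oxygen, C1 and C9. The trifluoromethyl group stands on C1, directly beside the ester-bearing C8.

By reaction energy is meant the difference between the separate, relaxed molecules of the two sides; only the level of the energy changes: the geometries are those of B3LYP-D3(BJ)/def2-SVP; all energies are electronic energies in the gas phase. From B3LYP-D3(BJ)/def2-SVP to ωB97M-V/def2-TZVP this step's reaction energy goes from -28.7 kcal/mol to -32.5 kcal/mol, a shift of -3.8 kcal/mol. Within the class, over 317 counted steps, the same change of level shifts the reaction energy by -5.2 kcal/mol in the median, by -6.4 kcal/mol to -4.2 kcal/mol in eight of ten; among those counted, this step lies over that span. Given a further step of the class, the class's rule gives its reaction energy at ωB97M-V/def2-TZVP as the one at B3LYP-D3(BJ)/def2-SVP less 5.2 kcal/mol, with a margin of 1.2 kcal/mol, that span's farthest reach from its median; that margin is on the change of level alone. Applied to this step, the rule turns -28.7 kcal/mol into -33.9 kcal/mol (less 5.2 kcal/mol); the value computed at ωB97M-V/def2-TZVP is -32.5 kcal/mol; 1.4 kcal/mol apart, outside the margin.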